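Let us begin with what the forecaster had in front of it: the two structures, the bonds that change, the level and the medium, and no number from the calculation. We have those same drawings on the board, and we will keep its reasoning apart from the results until it has been told in full.

The step as drawn is `CC(C)[C:2](C(C)C)=[C:3]=O.C[C:6]#[CH:9]>>CC(C)[C:2]1(C(C)C)[C:3](=O)[CH:9]=[C:6]1C`. As drawn, from left to right, this step is a [2+2] cycloaddition of a ketene with an alkyne to a cyclobutenone. Partner A is `CC(C)[C:2](=[C:3]=O)C(C)C`, which bears C2 and C3, and partner B is `[CH:9]#[C:6]C`, which bears C6 and C9.

Let us read the drawing slowly. C2 carries the two isopropyl groups and is double-bonded to C3, and C3 carries the oxygen. On the other molecule, C6 carries the methyl group and C9 carries the hydrogen. Two bonds form, C2-C6 and C3-C9, while C2-C3 drops to a single bond and C6-C9 drops from a triple to a double bond. The drawn product holds a four-membered ring.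

Now the forecaster's reasoning. The forecaster reasoned that C3 would be the electrophilic site of partner A. It reasoned that C9 would be the nucleophilic end of partner B, because the methyl group on C6 could stabilize a positive charge there. The forecaster expected a single transition state in which C3-C9 would develop well ahead of C2-C6. It expected C3-C9 to be short at that point, and it expected C2-C6 to stay long. The forecaster judged the two forming bonds together to give a central transition state. For the barrier, the forecaster argued that alkynes would be poorer partners for ketenes than alkenes. It also argued that the two isopropyl groups would donate electron density and make C3 less electrophilic. Both points should push the barrier up.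

Now we turn to the calculation, and we start with geometry. We take C2-C6 now. The calculation has a C2-C6 distance of 2.76 Å at the transition state, and next to it on our board we write a C2-C6 distance of 1.55 Å at the product end of the path. The blind forecast of 2.40 Å for C2-C6 at the transition state is 0.36 Å shorter than the calculated value.

Our attention moves to C3-C9. The optimised structure has a C3-C9 distance of 1.62 Å, and beside it we write a C3-C9 distance of 1.48 Å at the product end of the path. The blind forecast of 1.80 Å for C3-C9 at the transition state is 0.18 Å longer than the calculated value.

How far have the bonds come? By bond order is meant the Wiberg bond order in the IAO basis, by charge the IAO charge, at B3LYP-D3(BJ)/def2-SVP. At the saddle point we read a C2-C6 bond order of 0.23 at the transition state and a C3-C9 bond order of 0.72. C2-C6 has covered 24% of the way to its product bond order, and C3-C9 has covered 68% of the way to its product bond order. The two bonds of the starting molecules stand at a C2-C3 bond order of 1.38 and a C9-C6 bond order of 2.14. The two forming bonds have made 46% of their change in bond order on average, and the computed structure has a synchronicity of 0.53 at the transition state. At the transition state, C2-C6 is less advanced than C3-C9. The blind forecast that the transition state would be central holds: the transition state is central.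

Next we look at the orbitals of the two partners. The gap from the HOMO of partner A to the LUMO of partner B at B3LYP-D3(BJ)/def2-SVP, 7.1 eV, is larger than the gap from the HOMO of partner B to the LUMO of partner A at B3LYP-D3(BJ)/def2-SVP, 6.5 eV. Between the partners, partner A has taken up 0.22 e of charge at the transition state, and partner B has given up 0.22 e of charge at the transition state.

That leaves the energies. The level is M06-2X/def2-TZVP//B3LYP-D3(BJ)/def2-SVP in the gas phase and the energies are given in electronic energy, unless something else is named; a barrier is counted from the separated molecules. The whole step comes with a -39.5 kcal/mol reaction energy in electronic energy between the separate, relaxed molecules of the two sides at M06-2X/def2-TZVP//B3LYP-D3(BJ)/def2-SVP in the gas phase.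

What does it cost to bring the partners into shape? The bill opens with 35.4 kcal/mol of electronic energy to distort partner A into its transition-state shape at B3LYP-D3(BJ)/def2-SVP in the gas phase. Next on the bill we write 10.7 kcal/mol of electronic energy to distort partner B into its transition-state shape at B3LYP-D3(BJ)/def2-SVP in the gas phase. Against these items stands an electronic interaction energy of -24.6 kcal/mol between the two distorted partners at the transition state at B3LYP-D3(BJ)/def2-SVP in the gas phase.

Two barrier figures go on the board now. The one we write down on the way is a 21.4 kcal/mol barrier in electronic energy above the separated molecules at B3LYP-D3(BJ)/def2-SVP in the gas phase. The one we carry as our reference is a 31.3 kcal/mol barrier in electronic energy above the separated molecules at M06-2X/def2-TZVP//B3LYP-D3(BJ)/def2-SVP in the gas phase. The blind forecast of 33.0 kcal/mol for the barrier in electronic energy above the separated molecules at M06-2X/def2-TZVP//B3LYP-D3(BJ)/def2-SVP in the gas phase lies 1.7 kcal/mol over the calculated value and counts as a hit.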